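Look at the reaction as drawn, and ask what sits on and next to the atoms that react: `C=CC[N+:8](=[CH2:3])[O-:2].O=C1OC[CH:4]=[CH:5]1>>C=CC[N:8]1[CH2:3][C@H:5]2C(=O)OC[C@H:4]2[O:2]1`. The step drawn here, read from left to right, is a 1,3-dipolar cycloaddition of a nitrone to an alkene. Start with the nitrone, `C=CC[N+:8](=[CH2:3])[O-:2]`. Its nitrogen N8 carries a formal plus charge and holds three groups: an allyl group, the oxygen O2 with a formal minus charge, and the methylene carbon C3, joined to N8 by a double bond. Does the allyl group's own double bond take part? You can see that it does not: it stands unchanged on the right of the arrow.

Now the alkene, `O=C1[CH:5]=[CH:4]CO1`. This is a five-membered lactone with one carbon-carbon double bond in the ring. Which atoms carry that double bond? C4 and C5, each with one hydrogen. C5 sits next to the carbonyl carbon of the ester group. C4 sits next to the ring methylene, which carries the ring oxygen.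

Which bonds change? Two bonds form, both between the two molecules: C3-C5 joins the methylene carbon to the carbon next to the carbonyl, and O2-C4 joins the nitrone oxygen to the carbon next to the ring methylene. C3-N8 drops to a single bond, and C5-C4 drops to a single bond.

What is new in the product? Here it is: `C=CC[N:8]1[CH2:3][C@H:5]2C(=O)OC[C@H:4]2[O:2]1`. It holds a new five-membered ring, fused to the lactone. N8 is now a neutral nitrogen bearing the allyl group, O2 is neutral and links N8 to C4, and C4 and C5 are drawn as stereocentres, each with one hydrogen.

Counted from the complex of the two partners: electronic energies, gas phase, geometries from B3LYP-D3(BJ)/def2-SVP throughout. The two molecules first bind to a complex that lies 7.8 kcal/mol below them at M06-2X/def2-TZVP; from the separated molecules the saddle point stands at 7.1 kcal/mol: the barriers here count from the complex, where the climb starts. This step's barrier is 14.9 kcal/mol at M06-2X/def2-TZVP and 13.9 kcal/mol at ωB97M-V/def2-TZVP: it moves by -1.0 kcal/mol. The 386 steps of its class computed alike show -0.7 kcal/mol in the median for that change, eight of ten between -1.1 kcal/mol and -0.1 kcal/mol: this step lies inside that span. Add the class's median to a barrier at M06-2X/def2-TZVP: in eight of ten or more of these steps the sum lay within 0.6 kcal/mol of the barrier at ωB97M-V/def2-TZVP; on a next step of the class allow for as much. For this step the sum is 14.2 kcal/mol and the barrier at ωB97M-V/def2-TZVP 13.9 kcal/mol: 0.3 kcal/mol apart, within the allowance; with nothing added the two barriers lie 1.0 kcal/mol apart; this step is one of the 386 steps counted.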